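Groups first, in `[CH3:9][OH:5].C[C:6](C)=[N:3]c1ccc(Br)cc1>>[CH2:9]=[O:5].C[CH:6](C)[NH:3]c1ccc(Br)cc1`. C6 carries two methyl groups and a double bond to N3. N3 carries a benzene ring with a bromine para to it. C9 is the methyl carbon of methanol, bonded to O5, and it holds H9 beside two further hydrogens. O5 holds H5.

As drawn, from left to right, this step is an uncatalysed transfer of two hydrogens from an alcohol to an imine.

Reading the drawing: H9-C9 and O5-H5 break, while H9-C6 and H5-N3 form. C9-O5 rises to a double bond, and C6-N3 drops to a single bond.

What should this cost? The forecaster reasoned that the two methyl groups made C6 a weak acceptor for a hydride. It argued that the bromophenyl ring stabilised the imine relative to the amine, which is probably mistaken: conjugation with the lone pair on N3 should stabilise the amine more. It thought the para bromine made N3 a weaker base for the incoming proton. The forecaster reasoned that methanol was a poor hydride source, and that its oxidation would cost a good deal of energy. It concluded that the dehydrogenation of methanol would be more uphill than the hydrogenation of the imine would be downhill. It expected the whole step to be endothermic. The forecaster pictured both hydrogens crossing in one concerted event through a cyclic transition state. It argued that partial charge separation and the missing catalyst would push the barrier up.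

Now the calculation. For the energies from here on, the level is ωB97M-V/def2-TZVP//B3LYP-D3(BJ)/def2-SVP in the gas phase and the energies are given in electronic energy, unless something else is named; a barrier is counted from the separated molecules. The calculation finds a barrier of 30.7 kcal/mol in electronic energy above the separated molecules at ωB97M-V/def2-TZVP//B3LYP-D3(BJ)/def2-SVP in the gas phase. As to the height of the climb, the blind forecast of 40.0 kcal/mol for the barrier in electronic energy above the separated molecules at ωB97M-V/def2-TZVP//B3LYP-D3(BJ)/def2-SVP in the gas phase lies 9.3 kcal/mol over the calculated value.

Next question: where does the count start? Starting from the pair already sitting together, the same saddle point stands at a barrier of 38.3 kcal/mol in electronic energy above the complex of the two partners at ωB97M-V/def2-TZVP//B3LYP-D3(BJ)/def2-SVP in the gas phase. Counted from the complex of the two partners the barrier in electronic energy at B3LYP-D3(BJ)/def2-SVP in the gas phase is 12.7 kcal/mol higher than counted from the separated molecules. Keep basis-set superposition in mind: with a double-zeta basis, partners that sit close use each other's basis functions, so the complex and the saddle point both come out a few kcal/mol too low relative to the separated molecules.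

Next, keep those geometries and swap the method. The barrier in electronic energy above the separated molecules in the gas phase, always with the saddle point and the minima on both sides as optimised at B3LYP-D3(BJ)/def2-SVP, comes to 19.0 kcal/mol at B3LYP-D3(BJ)/def2-SVP, 21.5 kcal/mol at B3LYP-D3(BJ)/6-31G(d), 27.5 kcal/mol at M06-2X/6-31G(d), 31.1 kcal/mol at M06-2X/def2-TZVP and 30.7 kcal/mol at ωB97M-V/def2-TZVP.

Then the shifts against the geometry's own method, one at a time. Set against B3LYP-D3(BJ)/def2-SVP, B3LYP-D3(BJ)/6-31G(d)//B3LYP-D3(BJ)/def2-SVP raises the barrier, counted from the separated molecules, by 2.5 kcal/mol, both in electronic energy in the gas phase. Set against B3LYP-D3(BJ)/def2-SVP, M06-2X/6-31G(d)//B3LYP-D3(BJ)/def2-SVP raises the barrier, counted from the separated molecules, by 8.5 kcal/mol, both in electronic energy in the gas phase. Set against B3LYP-D3(BJ)/def2-SVP, M06-2X/def2-TZVP//B3LYP-D3(BJ)/def2-SVP raises the barrier, counted from the separated molecules, by 12.0 kcal/mol, both in electronic energy in the gas phase.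

The continuum models come last, all on the geometry's own method. Going from the gas phase to a conductor-like polarizable continuum model of acetonitrile at B3LYP-D3(BJ)/def2-SVP, in electronic energy, raises the barrier, counted from the separated molecules, by 1.7 kcal/mol, and going from the gas phase to the SMD (solvation model based on density) continuum model of acetonitrile at B3LYP-D3(BJ)/def2-SVP, in electronic energy, raises the barrier, counted from the separated molecules, by 1.6 kcal/mol. With the other solvent, going from the gas phase to a conductor-like polarizable continuum model of toluene at B3LYP-D3(BJ)/def2-SVP, in electronic energy, raises the barrier, counted from the separated molecules, by 1.1 kcal/mol, and going from the gas phase to the SMD (solvation model based on density) continuum model of toluene at B3LYP-D3(BJ)/def2-SVP, in electronic energy, moves the barrier, counted from the separated molecules, by 1.0 kcal/mol, which counts as about the same.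

Last, where the step leads. The path closes with a 7.1 kcal/mol reaction energy in electronic energy between the minima at the two ends of the path at ωB97M-V/def2-TZVP//B3LYP-D3(BJ)/def2-SVP in the gas phase. The calculation also has a 7.8 kcal/mol reaction energy in electronic energy between the minima at the two ends of the path at B3LYP-D3(BJ)/def2-SVP in the gas phase. The two sides show a 0.1 kcal/mol reaction energy in electronic energy between the separate, relaxed molecules of the two sides at ωB97M-V/def2-TZVP//B3LYP-D3(BJ)/def2-SVP in the gas phase. The blind forecast of 6.0 kcal/mol for the reaction energy in electronic energy between the separate, relaxed molecules of the two sides at ωB97M-V/def2-TZVP//B3LYP-D3(BJ)/def2-SVP in the gas phase lies 5.9 kcal/mol over the calculated value.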